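`COC(=O)[C:1](C)=[N+:4]=[N-:5].FC(F)(F)[C:9]#[N:2]`

Take nothing on trust, and start with the ring of five atoms in which the bonds change: C1, N4 and N5 in one molecule, N2 and C9 in the other. The reaction as drawn is `COC(=O)[C:1](C)=[N+:4]=[N-:5].FC(F)(F)[C:9]#[N:2]>>COC(=O)[C@:1]1(C)[N:4]=[N:5][N:2]=[C:9]1C(F)(F)F`. The step drawn here, read from left to right, is a 1,3-dipolar cycloaddition of a diazo compound to a cyano group.

Check the drawing atom by atom. On the left, C1 carries a methyl group and the ester group, and it is joined to N4 by a double bond. N4 in turn is joined to N5, the end of the chain. In the second molecule, C9 carries the trifluoromethyl group and is joined to N2 by a triple bond. On the right, the same atoms stand in a closed ring: C1 is joined to N4 and C9, N4 to N5, N5 to N2, and N2 to C9. Two bonds form, C1-C9 and N5-N2. C1-N4 drops to a single bond. C9-N2 is a double bond in the ring. C1 keeps its methyl group and its ester group, and C9 its trifluoromethyl group.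

That much the drawing gives. Lengths and energies have to come from the calculation, and a sceptic wants their terms stated plainly. What follows is electronic energy at B3LYP-D3(BJ)/def2-SVP in the gas phase, with each barrier counted from the complex of the two partners, wherever nothing else is named. The bond orders are of Wiberg's kind, in the IAO basis.

At the start of the stretch, how far apart do C1 and C9 stand, and N5 and N2? The point at 3% of the stretch of the path in which the bonds change has an electronic energy at B3LYP-D3(BJ)/def2-SVP in the gas phase of 7.1 kcal/mol above the complex of the two partners, with 2.58 Å for C1-C9 (bond order 0.07), 2.62 Å for N5-N2 (0.04).

The path runs in one stage. How high is the barrier on this path? The calculation gives a barrier that comes to 17.7 kcal/mol above the complex of the two partners, in electronic energy at B3LYP-D3(BJ)/def2-SVP in the gas phase. Beside it stands a barrier that comes to 19.6 kcal/mol above the complex of the two partners, in electronic energy at ωB97M-V/def2-TZVP//B3LYP-D3(BJ)/def2-SVP in the gas phase.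

Where on the stretch does the transition state lie? 45% of the stretch of the path in which the bonds change lies before the transition state. And how far have the two forming bonds changed by then? The two forming bonds have made 37% of their change in bond order at the transition state, on average: by that measure (under 40% early, over 60% late) it is early; where it lies on the way, in per cent of the stretch, is another measure.

What lengths and bond orders do C1-C9 and N5-N2 have at the next point worth checking? The point at 51% of the stretch of the path in which the bonds change has an electronic energy at B3LYP-D3(BJ)/def2-SVP in the gas phase of 17.2 kcal/mol above the complex of the two partners, with 1.91 Å for C1-C9 (bond order 0.54), 2.20 Å for N5-N2 (0.36). The point at 51% of that stretch is not the path's end: its energy stands 22.7 kcal/mol above the minimum at the product end of the path. The whole step has a reaction energy of -5.5 kcal/mol between the minima at the two ends of the path, in electronic energy at B3LYP-D3(BJ)/def2-SVP in the gas phase.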